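`[CH2:9]=[N+:6]=[N-:3].COC(=O)C[C:5]#[CH:2]>>COC(=O)C[C:5]1=[CH:2][N:3]=[N:6][CH2:9]1`

`c1ccc([CH:9]=[N+:6]=[N-:3])cc1.COC(=O)C[C:5]#[CH:2]>>COC(=O)C[C:5]1=[CH:2][N:3]=[N:6][C@H:9]1c1ccccc1`

As drawn, from left to right, either reaction is a 1,3-dipolar cycloaddition of a diazo compound to an alkyne.

The single change between the two drawings sits on C9: the hydrogen member has a hydrogen at the position where the phenyl member has a phenyl ring. The diazo compound is diazomethane in the hydrogen member and phenyldiazomethane in the phenyl member. In each, C9, N6 and N3 form a chain, with a formal plus charge on N6 and a formal minus charge on N3. The other reactant is the same in both reactions: a methyl ester that carries a terminal alkyne. C2 is the end carbon of its triple bond and carries a hydrogen. C5 is the inner alkyne carbon and carries a methylene group, which links it to the methyl ester.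

Two new bonds form in each reaction: C9-C5 and N3-C2. No bond breaks as drawn. C9-N6 drops to a single bond, and C5-C2 drops from a triple to a double bond. The phenyl ring is attached directly to C9, an atom that gains a bond.

Each product is a five-membered ring made of C5, C2, N3, N6 and C9, with no formal charges. C9 is its saturated carbon, bonded to both C5 and N6. In the hydrogen member's product C9 is a methylene carbon. In the phenyl member's product it bears four different groups and is drawn as one mirror-image form.

The numbers compared are electronic energies in the gas phase; a gap is called only where it is larger than 1.0 kcal/mol; the energies at both levels rest on the geometries optimised at B3LYP-D3(BJ)/def2-SVP; both members' barriers are counted from the separated molecules.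

At B3LYP-D3(BJ)/def2-SVP, the hydrogen member has a barrier of 12.1 kcal/mol and the phenyl member one of 8.8 kcal/mol; the phenyl member's is the lower by 3.3 kcal/mol.

The hydrogen member comes to a barrier of 14.8 kcal/mol at B3LYP-D3(BJ)/def2-TZVP, the phenyl member to one of 12.3 kcal/mol: the two lie 2.5 kcal/mol apart, and the phenyl member has the lower barrier.

Between B3LYP-D3(BJ)/def2-SVP and B3LYP-D3(BJ)/def2-TZVP the two barriers move by +2.7 kcal/mol (the hydrogen member) and +3.5 kcal/mol (the phenyl member); with its sign, as the phenyl member's barrier less the hydrogen member's, the gap reads -3.3 kcal/mol and then -2.5 kcal/mol: a move of 0.8 kcal/mol.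

Taking the counted pairs of the class together, 560 pairs of 484 reactions, 2.5 kcal/mol is the median size of a barrier's move and 0.4 kcal/mol that of a gap's; eight of ten gaps move by 1.0 kcal/mol or less; of the 403 pairs whose gap is called at B3LYP-D3(BJ)/def2-SVP, the order at B3LYP-D3(BJ)/def2-TZVP is the same in 353, the reverse in 1 and too close to call in 49; the class's count takes in this pair too.

Where a further pair of the class comes in, take the gap at B3LYP-D3(BJ)/def2-SVP as the estimate of the gap at B3LYP-D3(BJ)/def2-TZVP, usually to within 1.0 kcal/mol; a single barrier is another matter: its median move, 2.5 kcal/mol, is at least twice the gap's, 0.4 kcal/mol; how true either level is lies outside these numbers.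

The gap of this pair moves by 0.8 kcal/mol, which lies within the 1.0 kcal/mol that covers eight cases of ten; the order of the two holds, with the phenyl member the lower at B3LYP-D3(BJ)/def2-SVP as at B3LYP-D3(BJ)/def2-TZVP.

How often such an estimate holds was counted on some computed cases of the class; for further cases it may hold less often.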